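The ring of reacting atoms at the transition state holds six atoms, and it can be traced in the reaction as drawn, `CO[c:3]1o[cH:6][cH:1][cH:7]1.CC/[CH:2]=[N:8]/C>>CC[C@@H:2]1[C@:3]2(OC)O[C@@H:6]([CH:1]=[CH:7]2)[N:8]1C`. Read around the ring, these atoms are C3, C7, C1, C6, N8 and C2. On the left, C3 carries the methoxy group and is joined through the ring oxygen to C6, while C2 carries the ethyl group and N8 carries a methyl group. Two new bonds link the two molecules: C3-C2 forms and C6-N8 forms. C2-N8 drops to a single bond, as do C3-C7 and C1-C6, and C7-C1 rises to a double bond.

The step drawn here, read from left to right, is a hetero-Diels-Alder reaction of a diene with a heterodienophile.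

The saddle point discussed here is the exo one, with the ethyl group as the reference group. It and the minima on both sides were optimised at B3LYP-D3(BJ)/def2-SVP in gas phase, and each other level in this account is a single point on those geometries. What does a change of level do to the barrier of this step? How high does the barrier stand at each level, and what becomes of the reaction energy? Unless the sentence names something else, read every energy as electronic energy at B3LYP-D3(BJ)/def2-SVP in the gas phase and every barrier as measured from the separated molecules.

Three of the levels share one basis set that differs from the basis set of the geometry's own level, and they come first. With the first of them, going from B3LYP-D3(BJ)/def2-SVP to B3LYP/6-31G(d)//B3LYP-D3(BJ)/def2-SVP, in electronic energy in the gas phase, raises the barrier, counted from the separated molecules, by 8.7 kcal/mol (this shift includes the effect of dropping the dispersion correction). For the second, going from B3LYP-D3(BJ)/def2-SVP to B3LYP-D3(BJ)/6-31G(d)//B3LYP-D3(BJ)/def2-SVP, in electronic energy in the gas phase, moves the barrier, counted from the separated molecules, by 0.9 kcal/mol: the two values count as about the same. With the third, going from B3LYP-D3(BJ)/def2-SVP to M06-2X/6-31G(d)//B3LYP-D3(BJ)/def2-SVP, in electronic energy in the gas phase, moves the barrier, counted from the separated molecules, by 1.0 kcal/mol: the two values count as about the same. The next level returns to the basis set of the geometry's own level and brings another functional: going from B3LYP-D3(BJ)/def2-SVP to PBE0-D3(BJ)/def2-SVP//B3LYP-D3(BJ)/def2-SVP, in electronic energy in the gas phase, lowers the barrier, counted from the separated molecules, by 3.4 kcal/mol. The remaining level differs in both functional and basis set: going from B3LYP-D3(BJ)/def2-SVP to ωB97X-D/6-311+G(d,p)//B3LYP-D3(BJ)/def2-SVP, in electronic energy in the gas phase, raises the barrier, counted from the separated molecules, by 3.6 kcal/mol.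

What heights stand behind these shifts? On the geometries optimised at B3LYP-D3(BJ)/def2-SVP, the saddle point's and those of the minima on both sides, the barrier in electronic energy above the separated molecules in the gas phase comes to 27.4 kcal/mol at B3LYP-D3(BJ)/def2-SVP, 36.1 kcal/mol at B3LYP/6-31G(d), 26.5 kcal/mol at B3LYP-D3(BJ)/6-31G(d), 26.4 kcal/mol at M06-2X/6-31G(d), 24.0 kcal/mol at PBE0-D3(BJ)/def2-SVP and 31.0 kcal/mol at ωB97X-D/6-311+G(d,p).

Now the two ends of the step, the separated molecules on the left and the bridged product on the right. The geometry's own level assigns this step a reaction energy that comes to -2.6 kcal/mol in electronic energy between the separate, relaxed molecules of the two sides at B3LYP-D3(BJ)/def2-SVP in the gas phase. Among the three levels that share one basis set, the first single point yields a reaction energy that comes to 7.1 kcal/mol in electronic energy between the separate, relaxed molecules of the two sides at B3LYP/6-31G(d)//B3LYP-D3(BJ)/def2-SVP in the gas phase. The second of them gives the step a reaction energy that comes to -3.1 kcal/mol in electronic energy between the separate, relaxed molecules of the two sides at B3LYP-D3(BJ)/6-31G(d)//B3LYP-D3(BJ)/def2-SVP in the gas phase. From the third comes a reaction energy that comes to -7.9 kcal/mol in electronic energy between the separate, relaxed molecules of the two sides at M06-2X/6-31G(d)//B3LYP-D3(BJ)/def2-SVP in the gas phase. The level that returns to the basis set of the geometry's own level assigns a reaction energy that comes to -10.6 kcal/mol in electronic energy between the separate, relaxed molecules of the two sides at PBE0-D3(BJ)/def2-SVP//B3LYP-D3(BJ)/def2-SVP in the gas phase. The remaining level closes the series with a reaction energy that comes to -4.9 kcal/mol in electronic energy between the separate, relaxed molecules of the two sides at ωB97X-D/6-311+G(d,p)//B3LYP-D3(BJ)/def2-SVP in the gas phase.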